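Drawn with its labels, the reactant `C[Si](C)(C)/[C:5]([C:1](F)=[CH2:7])=[CH:3]/[CH3:6]` carries a trimethylsilyl group on C5 and a fluorine on C1. These two atoms stand inside a chain of five carbons, in the sequence C7, C1, C5, C3, C6. One end of that chain is a methylene end, C7, next to the fluorine-bearing C1. The other end is a methyl carbon, C6, which holds H6 and is attached to C3. The drawn product is `C[Si](C)(C)/[C:5](=[C:1](\F)[CH3:7])[CH:3]=[CH2:6]`, with the fluorine and the trimethylsilyl group on the same carbons as before. Between these two structures, H6-C6 breaks and H6-C7 forms. C3-C5 drops to a single bond and C5-C1 rises to a double bond. C1-C7 drops to a single bond and C6-C3 rises to a double bond.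

As drawn, from left to right, this step is a [1,5]-sigmatropic hydrogen shift.

How high is the saddle point between the two minima? And when a case like this one is discussed, which of several quotable numbers does the word barrier stand for?

What follows is electronic energy at ωB97M-V/def2-TZVP on geometries from B3LYP-D3(BJ)/def2-SVP in the gas phase, with each barrier counted from the reactant at its lowest located minimum, wherever nothing else is named. In these terms the calculation assigns the step a barrier of 37.6 kcal/mol in electronic energy above the reactant at its lowest located minimum at ωB97M-V/def2-TZVP//B3LYP-D3(BJ)/def2-SVP in the gas phase.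

What becomes of that number when the kind of energy changes, while the saddle point stays the same? The next entry is a barrier of 34.9 kcal/mol in electronic energy with zero-point energy above the reactant at its lowest located minimum at ωB97M-V/def2-TZVP//B3LYP-D3(BJ)/def2-SVP in the gas phase. As a shift, the barrier, counted from the reactant at its lowest located minimum, falls by 2.7 kcal/mol when electronic energy with zero-point energy takes the place of electronic energy at B3LYP-D3(BJ)/def2-SVP in the gas phase. Thermal terms then give the step a barrier of 34.3 kcal/mol in enthalpy above the reactant at its lowest located minimum at ωB97M-V/def2-TZVP//B3LYP-D3(BJ)/def2-SVP in the gas phase. Seen as a shift again, the barrier, counted from the reactant at its lowest located minimum, falls by 3.3 kcal/mol when enthalpy takes the place of electronic energy at B3LYP-D3(BJ)/def2-SVP in the gas phase.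

The quantity that enters the rate constant of a step comes next: the height of the saddle point once both heat and disorder at a given temperature are counted.

For this step the computed value is a barrier of 35.9 kcal/mol in free energy (harmonic, 1 atm) above the reactant at its lowest located minimum at ωB97M-V/def2-TZVP//B3LYP-D3(BJ)/def2-SVP in the gas phase. A change of standard state leads to a barrier of 35.9 kcal/mol in free energy (harmonic, 1 M) above the reactant at its lowest located minimum at ωB97M-V/def2-TZVP//B3LYP-D3(BJ)/def2-SVP in the gas phase. Here the shift reads differently in its setting: the barrier, counted from the reactant at its lowest located minimum, falls by 1.7 kcal/mol when free energy (harmonic, 1 M) takes the place of electronic energy at B3LYP-D3(BJ)/def2-SVP in the gas phase. The treatment of the low modes is the next choice, and it gives a barrier of 35.7 kcal/mol in free energy (low modes after Grimme, 1 atm) above the reactant at its lowest located minimum at ωB97M-V/def2-TZVP//B3LYP-D3(BJ)/def2-SVP in the gas phase. With the standard state changed as well, the calculation arrives at a barrier of 35.7 kcal/mol in free energy (low modes after Grimme, 1 M) above the reactant at its lowest located minimum at ωB97M-V/def2-TZVP//B3LYP-D3(BJ)/def2-SVP in the gas phase.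

And if the structures stay in place and the level of theory is the thing that varies? Level after level on the same structures (the saddle point and the minima on both sides, from B3LYP-D3(BJ)/def2-SVP), the barrier in electronic energy above the reactant at its lowest located minimum in the gas phase reads 33.5 kcal/mol at B3LYP-D3(BJ)/def2-SVP, 37.3 kcal/mol at M06-2X/6-311+G(d,p), 31.8 kcal/mol at PBE0-D3(BJ)/def2-SVP, 32.8 kcal/mol at PBE0-D3(BJ)/def2-TZVP and 37.6 kcal/mol at ωB97M-V/def2-TZVP. Three shifts set these values against the level of the geometries themselves. In electronic energy in the gas phase, the change from B3LYP-D3(BJ)/def2-SVP to M06-2X/6-311+G(d,p)//B3LYP-D3(BJ)/def2-SVP raises the barrier, counted from the reactant at its lowest located minimum, by 3.8 kcal/mol. In electronic energy in the gas phase, the change from B3LYP-D3(BJ)/def2-SVP to PBE0-D3(BJ)/def2-SVP//B3LYP-D3(BJ)/def2-SVP lowers the barrier, counted from the reactant at its lowest located minimum, by 1.7 kcal/mol. In electronic energy in the gas phase, the change from B3LYP-D3(BJ)/def2-SVP to PBE0-D3(BJ)/def2-TZVP//B3LYP-D3(BJ)/def2-SVP moves the barrier, counted from the reactant at its lowest located minimum, by 0.7 kcal/mol: the two values count as about the same.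

Where, then, does the step lead? The step shows a -1.2 kcal/mol reaction energy in electronic energy between the minima at the two ends of the path at B3LYP-D3(BJ)/def2-SVP in the gas phase. The path ends with a -1.4 kcal/mol reaction energy in electronic energy between the minima at the two ends of the path at ωB97M-V/def2-TZVP//B3LYP-D3(BJ)/def2-SVP in the gas phase.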